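The groups at the reacting atoms can be read off the reaction as drawn: `N#Cc1cccc([CH2:6][OH:4])c1.C[C:9](C(F)(F)F)=[O:5]>>N#Cc1cccc([CH:6]=[O:4])c1.C[C@H:9](C(F)(F)F)[OH:5]`. As drawn, from left to right, this step is an uncatalysed transfer of two hydrogens from an alcohol to a carbonyl group. The alcohol on the left is a benzyl alcohol whose benzene ring has six carbons and carries two substituents, a hydroxymethyl group and a cyano group, meta to each other. C6 is the carbon of the hydroxymethyl group: it is bonded to the ring, to O4 and to two hydrogens, one of which is called H6 here. O4 bears H4. Both ring carbons beside the one bonded to C6 carry hydrogen. The second molecule is a ketone. C9 is its carbonyl carbon, doubly bonded to O5 and flanked by a methyl group and a trifluoromethyl group. Neither C9 nor O5 bears a hydrogen on the left of the arrow.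

Two bonds to hydrogen break, H6-C6 and O4-H4, and two bonds to hydrogen form, H6-C9 and H4-O5. H6 passes from carbon to carbon, and H4 passes from oxygen to oxygen. C6-O4 rises to a double bond, and C9-O5 drops to a single bond. The benzene ring, the cyano group, the methyl group and the trifluoromethyl group keep all their bonds as drawn.

The right side holds an aldehyde and a secondary alcohol. C6 now bears the ring, one hydrogen and a doubly bonded O4. C9 now bears four different groups, namely methyl, trifluoromethyl, the former H6 and O5, and is drawn as a stereocentre of one configuration, with the former H4 on O5.

Electronic energies in the gas phase, barriers from the separated molecules; both levels on geometries from B3LYP-D3(BJ)/def2-SVP. From B3LYP-D3(BJ)/def2-SVP to B3LYP-D3(BJ)/def2-TZVP this step's barrier goes from 15.1 kcal/mol to 20.6 kcal/mol: by +5.5 kcal/mol. That move has a median of +5.4 kcal/mol in its class (38 steps computed alike) and runs from +4.4 kcal/mol to +6.1 kcal/mol in eight of ten: this step lies inside that span. A next step of this class computed alike: its barrier at B3LYP-D3(BJ)/def2-SVP plus the class's median, give or take 1.0 kcal/mol, is what to expect at B3LYP-D3(BJ)/def2-TZVP: it held in eight of ten or more of these steps. Tried on this step: 20.5 kcal/mol expected, 20.6 kcal/mol found at B3LYP-D3(BJ)/def2-TZVP: off by 0.1 kcal/mol, inside the allowance.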